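Put the step on the board and read it with me: `c1cc([C:4]#[N+:9][N-:3][CH:5]=[CH2:1])co1>>c1cc([C:4]2=[N:9][N:3]=[CH:5][CH2:1]2)co1`. What sits on the reacting atoms? C4 carries a furan ring, bonded through a ring carbon, and it is joined to N9 by a triple bond. N9 bears a formal positive charge, and its neighbour N3 bears a formal negative charge. N3 holds a vinyl group, with C5 as the inner carbon and C1 as the methylene end. So the chain runs C4, N9, N3, C5, C1, and its two ends are the atoms that meet.

As drawn, from left to right, this step is a 1,5-electrocyclisation of an N-vinyl nitrile imine.

What changes as drawn? C4-C1 forms. N3-C5 rises to a double bond, and C5-C1 drops to a single bond. C4-N9 is drawn triple on the left and double on the right. The product carries a new five-membered ring of three carbons and two nitrogens.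

Now, what do you quote as the barrier of this step? From which point do you count it? And what happens to the number when you change the method or the medium?

Before any number, note that energies are given in electronic energy at ωB97M-V/def2-TZVP//B3LYP-D3(BJ)/def2-SVP in the gas phase, unless something else is named, and a barrier is counted from the reactant at its lowest located minimum. So how high is the climb? The step has a barrier in electronic energy above the reactant at its lowest located minimum at ωB97M-V/def2-TZVP//B3LYP-D3(BJ)/def2-SVP in the gas phase that comes to 12.6 kcal/mol.

There is one reactant here, with no partner to separate from. Is there another starting point? Yes: the minimum where the path itself begins. Counted from there, the step has a barrier in electronic energy above the minimum at the reactant end of the path at ωB97M-V/def2-TZVP//B3LYP-D3(BJ)/def2-SVP in the gas phase that comes to 12.6 kcal/mol.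

Next, keep the geometries and change the method used for the energy. What does each method give? Set side by side, the barrier in electronic energy above the reactant at its lowest located minimum in the gas phase, always with the saddle point and the minima on both sides as optimised at B3LYP-D3(BJ)/def2-SVP, comes to 16.6 kcal/mol at B3LYP-D3(BJ)/def2-SVP, 15.4 kcal/mol at M06-2X/6-311+G(d,p), 16.5 kcal/mol at ωB97X-D/def2-SVP, 15.3 kcal/mol at ωB97X-D/def2-TZVP and 12.6 kcal/mol at ωB97M-V/def2-TZVP.

Now take each shift against the method that produced the geometries. Going from B3LYP-D3(BJ)/def2-SVP to M06-2X/6-311+G(d,p)//B3LYP-D3(BJ)/def2-SVP, in electronic energy in the gas phase, lowers the barrier, counted from the reactant at its lowest located minimum, by 1.2 kcal/mol. Then there is the pair from one functional family, beginning with the small basis: going from B3LYP-D3(BJ)/def2-SVP to ωB97X-D/def2-SVP//B3LYP-D3(BJ)/def2-SVP, in electronic energy in the gas phase, moves the barrier, counted from the reactant at its lowest located minimum, by 0.1 kcal/mol, which counts as about the same. With the large basis, going from B3LYP-D3(BJ)/def2-SVP to ωB97X-D/def2-TZVP//B3LYP-D3(BJ)/def2-SVP, in electronic energy in the gas phase, lowers the barrier, counted from the reactant at its lowest located minimum, by 1.3 kcal/mol.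

What about the medium? You have two solvents here, each under two models. Take the first solvent: going from the gas phase to a conductor-like polarizable continuum model of acetonitrile at B3LYP-D3(BJ)/def2-SVP, in electronic energy, lowers the barrier, counted from the reactant at its lowest located minimum, by 1.4 kcal/mol. Its second model gives this: going from the gas phase to the SMD (solvation model based on density) continuum model of acetonitrile at B3LYP-D3(BJ)/def2-SVP, in electronic energy, lowers the barrier, counted from the reactant at its lowest located minimum, by 1.2 kcal/mol. Turn to the other solvent: going from the gas phase to a conductor-like polarizable continuum model of toluene at B3LYP-D3(BJ)/def2-SVP, in electronic energy, moves the barrier, counted from the reactant at its lowest located minimum, by 0.7 kcal/mol, which counts as about the same. Under its second model, going from the gas phase to the SMD (solvation model based on density) continuum model of toluene at B3LYP-D3(BJ)/def2-SVP, in electronic energy, moves the barrier, counted from the reactant at its lowest located minimum, by 0.1 kcal/mol, which counts as about the same.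

And where does the step lead? It ends in the ring, with the furan still on C4.

The step has a reaction energy of -38.4 kcal/mol in electronic energy between the minima at the two ends of the path at B3LYP-D3(BJ)/def2-SVP in the gas phase.

The step also has a reaction energy of -50.0 kcal/mol in electronic energy between the minima at the two ends of the path at ωB97M-V/def2-TZVP//B3LYP-D3(BJ)/def2-SVP in the gas phase.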